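What does the barrier of `C1CC1[N+:7](=[CH2:6])[O-:3].COC[CH:8]=[S:4]>>COC[C@H:8]1[O:3][N:7](C2CC2)[CH2:6][S:4]1` do when the cyclopropyl group on N7 is replaced by an ethyl group?

Start with the bonds. Two have to form: C6-S4 and O3-C8. As drawn, C6-N7 and S4-C8 are double bonds in the reactants, and each drops to a single bond. The product `COC[C@H:8]1[O:3][N:7](C2CC2)[CH2:6][S:4]1` has a ring of five atoms: C8, O3, N7, C6 and S4.

Now the change. The second dipole is `CC[N+:7](=[CH2:6])[O-:3]`, and the partner `COC[CH:8]=[S:4]` stays as it is. The group that varies sits on N7, the middle atom of the dipole. N7 gains no new bond itself, yet it is joined to C6 and to O3, and each of those two atoms gains one. That places the change next to atoms that gain a bond.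

Two questions are open. Does the barrier move, and in which direction? And how far have the bonds come at each transition state?

Take the barrier. Energies need a convention: unless the sentence names something else, read every energy as electronic energy at ωB97M-V/def2-TZVP on geometries from B3LYP-D3(BJ)/def2-SVP in the gas phase and every barrier as measured from the separated molecules. With that settled, going from the cyclopropyl member to the ethyl member lowers the barrier in electronic energy above the separated molecules at ωB97M-V/def2-TZVP//B3LYP-D3(BJ)/def2-SVP in the gas phase by 1.3 kcal/mol, from -2.0 kcal/mol to -3.3 kcal/mol.

Now each transition state. In the cyclopropyl member the reacting atoms form a ring of five atoms and the arrangement is endo; the ethyl member also has a ring of five atoms and is also endo. Bonds and charges need a convention too: the charges are IAO charges and the bond orders are of Wiberg's kind, in the IAO basis, at B3LYP-D3(BJ)/def2-SVP. The forming bond at the carbon joined to N7 is C6-S4, and the one at the oxygen joined to N7 is O3-C8. How far have they come in each member, how evenly, and what charges stand on C6, O3, S4 and C8? Side by side, the two members are about the same in the mean share of their change in bond order that the two forming bonds have made, the charge on C6, the charge on O3, the charge on S4, the charge on C8 and the synchronicity, all at the transition state.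

And where along the path does the saddle point stand? The transition state is early in both members.

Then the end of the step. In the calculation, the reaction energy in electronic energy between the separate, relaxed molecules of the two sides at ωB97M-V/def2-TZVP//B3LYP-D3(BJ)/def2-SVP in the gas phase for the ethyl member, -35.3 kcal/mol, is higher than that for the cyclopropyl member, -36.7 kcal/mol.

For a last comparison, the calculation arrives at a -6.9 kcal/mol barrier in electronic energy above the separated molecules at B3LYP-D3(BJ)/def2-SVP in the gas phase for the cyclopropyl member. Beside it stands a -7.9 kcal/mol barrier in electronic energy above the separated molecules at B3LYP-D3(BJ)/def2-SVP in the gas phase for the ethyl member.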